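Which bonds have to be made and broken, and between which labelled atoms, in `[CH:1]#[N+:9][NH-:8].C/[CH:4]=[CH:3]\CO>>C[C@H:4]1[CH:1]=[N:9][NH:8][C@H:3]1CO`?

As drawn, from left to right, this step is a 1,3-dipolar cycloaddition of a nitrile imine to an alkene.

On the left you have two molecules. The nitrile imine `[CH:1]#[N+:9][NH-:8]` is a chain of three heavy atoms, C1, N9 and N8, with a hydrogen on C1 and a hydrogen on N8; N9 carries the formal plus charge and N8 the formal minus charge. The alkene `C/[CH:4]=[CH:3]\CO` has C4 and C3 joined by the double bond, drawn cis, with a methyl group on C4 and a hydroxymethyl group on C3. On the right you have one molecule, `C[C@H:4]1[CH:1]=[N:9][NH:8][C@H:3]1CO`, a five-membered ring. What is new there? C1-C4 forms, and N8-C3 forms. What is gone? The triple bond C1-N9 is drawn as a double bond on the right, and C4-C3 drops to a single bond. The formal charges on N9 and N8 are gone as well. What else does the drawing give you? C3 and C4 are stereocentres on the product side.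

The two reaction energies told here are taken between the separate, relaxed molecules of the two sides, as the product side's energy less the reactant side's; the class is one in which two molecules become one; energies, geometries and harmonic frequencies alike come from B3LYP-D3(BJ)/def2-SVP, gas phase. This step's reaction energy: -65.9 kcal/mol in electronic energy, -59.3 kcal/mol with zero-point energy; the correction is +6.6 kcal/mol. Zero-point energy is what vibrations hold even at absolute zero; two molecules end as one, so free motion has turned into further vibrations, and the product side holds more zero-point energy. Whatever the class, over 22,029 computed steps in which two molecules become one, the largest with 28 non-hydrogen atoms, the median of the corrections is +4.5 kcal/mol and four in five fall between +3.4 kcal/mol and +5.6 kcal/mol; for a step whose class is not counted, that gives: electronic reaction energy plus 4.5 kcal/mol, margin 1.1 kcal/mol. That margin comes from the classes counted, most of them cycloadditions, and holds less often outside them. Counting this class alone, 324 steps give a median correction of +5.7 kcal/mol, four in five between +4.5 kcal/mol and +6.3 kcal/mol; this step's own correction lies over that range. On a further step of the class the estimate of the reaction energy with zero-point energy is its electronic reaction energy plus 5.7 kcal/mol, give or take 1.2 kcal/mol, that range's farthest reach from its median; the two margins come from how far the corrections scatter; the error of the level itself is in neither. Worked on this step, the rule by the count of molecules gives -61.4 kcal/mol; computed: -59.3 kcal/mol; 2.1 kcal/mol apart, outside the count's margin of 1.1 kcal/mol. The class's rule yields -65.9 kcal/mol plus 5.7 kcal/mol, that is -60.2 kcal/mol, and leaves 0.9 kcal/mol to the computed -59.3 kcal/mol: inside the class's margin of 1.2 kcal/mol; here the class's rule comes nearer; since the class's margin is the longer side of the class's range, a step beyond the end nearer the median can still lie inside that margin.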